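The bonds to make and break, read off `O=C1CC[N+:1](=[CH2:9])[N-:4]1.CO[C:2](C)=[CH2:6]>>CO[C@@:2]1(C)[CH2:9][N:1]2CCC(=O)[N:4]2[CH2:6]1`: C9-C2 forms and N4-C6 forms. C9-N1 drops to a single bond. C2-C6 drops to a single bond. As drawn, from left to right, this step is a 1,3-dipolar cycloaddition of an azomethine imine to an alkene. I look at the partners now. The dipole is a ring of five atoms. It carries the positive charge on N1, the negative charge on N4, and the methylene C9 on N1. The alkene has a methoxy group and a methyl group on C2, and C6 is its methylene end. So C9 goes to the substituted carbon, and N4 goes to the methylene end. The product has two five-membered rings. The saddle point has the exo shape. Endo and exo go by the alkene's methyl group here, and not by its ether group. How high is the barrier? From which starting point do I count it? What becomes of the number under another method? What becomes of it under a solvent model?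

I need an energy now. What follows is electronic energy at ωB97M-V/def2-TZVP on geometries from B3LYP-D3(BJ)/def2-SVP in the gas phase, with each barrier counted from the separated molecules, wherever nothing else is named. In the calculation, my base number is an 18.3 kcal/mol barrier in electronic energy above the separated molecules at ωB97M-V/def2-TZVP//B3LYP-D3(BJ)/def2-SVP in the gas phase. I have a second zero too. The two partners also form a complex, the minimum at the reactant end of the path. I move my zero there. Now the same saddle point carries a 24.4 kcal/mol barrier in electronic energy above the complex of the two partners at ωB97M-V/def2-TZVP//B3LYP-D3(BJ)/def2-SVP in the gas phase. I step back to the geometry's own method. How far apart do the two zeros lie there? Counted from the complex of the two partners the barrier in electronic energy at B3LYP-D3(BJ)/def2-SVP in the gas phase is 8.7 kcal/mol higher than counted from the separated molecules. Keep basis-set superposition in mind: with a double-zeta basis, partners that sit close use each other's basis functions, so the complex and the saddle point both come out a few kcal/mol too low relative to the separated molecules.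

I leave the zeros and turn to the method. What does each one give for this saddle point? Keeping the structures of the saddle point and of the minima on both sides as B3LYP-D3(BJ)/def2-SVP gave them, the barrier in electronic energy above the separated molecules in the gas phase is 13.4 kcal/mol at B3LYP-D3(BJ)/def2-SVP, 18.8 kcal/mol at B3LYP-D3(BJ)/def2-TZVP, 19.7 kcal/mol at M06-2X/def2-TZVP, 12.2 kcal/mol at PBE0-D3(BJ)/def2-SVP and 18.3 kcal/mol at ωB97M-V/def2-TZVP. I take the shifts one at a time. Set against B3LYP-D3(BJ)/def2-SVP, B3LYP-D3(BJ)/def2-TZVP//B3LYP-D3(BJ)/def2-SVP raises the barrier, counted from the separated molecules, by 5.4 kcal/mol; both barriers are in electronic energy in the gas phase. Next comes the second functional. Set against B3LYP-D3(BJ)/def2-SVP, M06-2X/def2-TZVP//B3LYP-D3(BJ)/def2-SVP raises the barrier, counted from the separated molecules, by 6.3 kcal/mol; both barriers are in electronic energy in the gas phase. Then the third. Set against B3LYP-D3(BJ)/def2-SVP, PBE0-D3(BJ)/def2-SVP//B3LYP-D3(BJ)/def2-SVP lowers the barrier, counted from the separated molecules, by 1.2 kcal/mol; both barriers are in electronic energy in the gas phase.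

Last, what does a continuum around the molecules do to the count? I begin with one solvent. At B3LYP-D3(BJ)/def2-SVP, in electronic energy, a conductor-like polarizable continuum model of toluene in place of the gas phase raises the barrier, counted from the separated molecules, by 2.9 kcal/mol. With its second model, at B3LYP-D3(BJ)/def2-SVP, in electronic energy, the SMD (solvation model based on density) continuum model of toluene in place of the gas phase raises the barrier, counted from the separated molecules, by 2.4 kcal/mol. I turn to the other solvent. At B3LYP-D3(BJ)/def2-SVP, in electronic energy, a conductor-like polarizable continuum model of acetonitrile in place of the gas phase raises the barrier, counted from the separated molecules, by 5.6 kcal/mol. With its second model, at B3LYP-D3(BJ)/def2-SVP, in electronic energy, the SMD (solvation model based on density) continuum model of acetonitrile in place of the gas phase raises the barrier, counted from the separated molecules, by 5.1 kcal/mol.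

Where does the step lead? The step has a reaction energy of -28.7 kcal/mol in electronic energy between the minima at the two ends of the path at B3LYP-D3(BJ)/def2-SVP in the gas phase. It also has a reaction energy of -33.7 kcal/mol in electronic energy between the minima at the two ends of the path at ωB97M-V/def2-TZVP//B3LYP-D3(BJ)/def2-SVP in the gas phase.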